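`CCOC(=O)C/[C:1]([CH2:4]C(=O)OCC)=[O+:9]/[O-:2]`

The central carbon C1 carries two methylene arms, each ending in an ethyl ester group, and its third neighbour is O9 of the carbonyl oxide: `CCOC(=O)C/[C:1]([CH2:4]C(=O)OCC)=[O+:9]/[O-:2]>>CCOC(=O)C/[C:1](=[CH:4]\C(=O)OCC)[O:9][OH:2]`. The step drawn here, read from left to right, is a 1,4-shift of a hydrogen from the syn alkyl group of a carbonyl oxide to its end oxygen. The two arms are the same group as drawn, and the labels pick out one of them: its methylene carbon is C4, and H4 is one of the two hydrogens on that carbon. C4 stands between two carbons that each carry a double bond to oxygen: C1 of the carbonyl oxide on one side, the ester carbonyl carbon on the other. C1 is double-bonded to O9, which bears the formal positive charge, and O9 is singly bonded to the end oxygen O2, which bears the formal negative charge. The H4-C4 bond breaks and the H4-O2 bond forms. Along the heavy atoms, C4-C1 rises to a double bond and C1-O9 drops to a single bond. The product is a neutral hydroperoxide on an alkene: O2 now bears the former H4, and C4, with one hydrogen left beside its ester group, is joined to C1 by the new double bond. At the saddle point the shape is s-cis: the non-reacting carbonyl group on C4 has its oxygen on the same side of its bond to C4 as the forming double bond C4-C1. The geometries come from B3LYP-D3(BJ)/def2-SVP; the barriers, electronic energies in the gas phase, count from the reactant at its lowest located minimum. From B3LYP/def2-SVP to B3LYP-D3(BJ)/def2-SVP this step's barrier goes from 11.3 kcal/mol to 11.8 kcal/mol: by +0.5 kcal/mol. Among the 52 steps of its class computed alike the median move is +0.2 kcal/mol; between -0.6 kcal/mol and +1.9 kcal/mol lie eight of ten: this step lies inside that span. In the median the class hardly moves, by +0.2 kcal/mol: what matters is the allowance; for a next step computed alike expect the barrier at B3LYP-D3(BJ)/def2-SVP within 1.7 kcal/mol of its barrier at B3LYP/def2-SVP plus the class's median: in the class itself that held for eight of ten or more of the steps. Taken as it is, this step's barrier at B3LYP/def2-SVP misses the one at B3LYP-D3(BJ)/def2-SVP by 0.5 kcal/mol; adding the median gives 11.5 kcal/mol and leaves 0.3 kcal/mol: within the allowance. This step is one of the 52 steps counted.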